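How far can the median of a class of reactions stand in for one of its members, before anything is worked out for that member itself?

What is the member? The reactant `C[NH:2][CH:8](C#N)C#N` has a nitrogen, N2, that bears a methyl group and one hydrogen, and next to it a carbon, C8, that bears two cyano groups and the hydrogen H8. The product `C[NH2+:2][C-:8](C#N)C#N` keeps the same skeleton. In it the former H8 sits on N2, which now has a formal positive charge, and C8 has a formal negative charge.

Which bonds must change to get from one drawing to the other? C8-H8 breaks, and N2-H8 forms. N2 and C8 are joined directly, so the hydrogen passes between neighbours, and the reacting atoms form a ring of three atoms at the transition state.

By what is this reaction grouped with others, and over which reactions is the counting done? What makes these reactions one class: N2-H8 forms, and C8-H8 breaks; one reactant molecule; the data set of Grambow, Pattanaik and Green, computed anew at B3LYP-D3(BJ)/def2-SVP. Nothing else is shared by rule. The numbers of the class are counted over 52 of the reactions of this class from the data set of Grambow, Pattanaik and Green that we have computed anew, drawn by lot, each with a path of our own that joins its two ends.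

What do the energies refer to? The convention is this: unless something else is named, an energy here is an electronic energy at ωB97M-V/def2-TZVP on geometries from B3LYP-D3(BJ)/def2-SVP in the gas phase, and a barrier is counted from the minimum at the reactant end of the path.

Where do the barriers of the class lie? The counting yields a median barrier of the class of 69.9 kcal/mol in electronic energy above the minimum at the reactant end of the path. The spread around that anchor is marked at one end by a 10th-percentile barrier of the class of 63.2 kcal/mol. At the other end stands a 90th-percentile barrier of the class of 83.9 kcal/mol.

What does the card say for the reaction at hand, and how far off was it? Held against the calculation, the class card's estimate of 70.0 kcal/mol for the barrier in electronic energy above the minimum at the reactant end of the path at ωB97M-V/def2-TZVP//B3LYP-D3(BJ)/def2-SVP in the gas phase, made without this reaction, came out 10.5 kcal/mol too high.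

How good is such an estimate within the class itself? The test among the counted reactions gives a mean absolute error of 6.9 kcal/mol for the card's own estimate of the barrier in electronic energy (the median of the other members), each member left out in turn. As a count of close hits, for 13% of the members the left-out estimate lies within two kcal/mol of the calculated barrier.

What did the calculation find for the hydrogen shift itself? The climb to the saddle point comes out as a 59.5 kcal/mol barrier in electronic energy above the minimum at the reactant end of the path at ωB97M-V/def2-TZVP//B3LYP-D3(BJ)/def2-SVP in the gas phase. Between the ends of the path there is a reaction energy of 24.4 kcal/mol in electronic energy between the minima at the two ends of the path at ωB97M-V/def2-TZVP//B3LYP-D3(BJ)/def2-SVP in the gas phase. As for the place of the top along the path, the saddle point is central.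

Can the same card serve for geometry? For the two changing bonds the class has a median N2-H8 length of 1.18 Å at the transition states of the class and a median C8-H8 length of 1.39 Å.

How did those lengths do as estimates for this reaction? For the bond to nitrogen, the class card's estimate of 1.18 Å for N2-H8 at the transition state, made without this reaction, came out 0.04 Å too short. For the bond to carbon, the class card's estimate of 1.39 Å for C8-H8 at the transition state, made without this reaction, came out 0.06 Å too long.

What, then, does the three-atom ring look like at its top? The optimised structure has N2-H8 at 1.22 Å and C8-H8 at 1.33 Å at the transition state.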